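We start with the groups next to the metal, on the whole step as drawn: `O[C@@H](C[C:6](c1cccs1)=[O:1])c1cccs1.[RuH2:5]<-1<-2(<-[C-]#[O+])<-[NH:3](CC[P]1(C(C)C)C(C)C)CC[P]2(C(C)C)C(C)C>>O[C@@H](C[C@@H:6](c1cccs1)[O-:1])c1cccs1.[RuH+:5]<-1<-2(<-[P](C(C)C)(CC[NH:3]2CC[P]1(C(C)C)C(C)C)C(C)C)<-[C-]#[O+]`. At the start Ru5 carries carbon monoxide and an amine pincer with two diisopropylphosphino arms, and it carries two hydrides as well, one of them H5. In the drawing an arrow marks a bond for which the ligand gives both electrons. A neural network potential named OrbMol v2 gave coordinates and energies. On the other side of the board we have a ketone, with O1 and a thienyl ring on C6, and a side chain that carries a hydroxyl and a second thienyl ring. The two molecules form one complex at the start. In kind, the step is a hydride transfer from ruthenium to a carbonyl carbon, which gives an ion pair. As the drawing has it, C6-H5 forms while Ru5-H5 breaks.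

The forecaster had the drawing, the kind of step, the method and a note on the starting form, and no number. The forecaster reasoned that the two opposed hydrides pushed hard on each other and that the electron-rich pincer donors added to this push, leaving H5 unusually hydridic and its bond to Ru5 weak even at the outset, with carbon monoxide withdrawing too little to cancel it. It judged the ketone only moderately electrophilic, as the thienyl ring on C6 donates into that carbon and loses this donation on reduction. It reasoned that H3 and the substrate's hydroxyl could both reach O1, activating the carbonyl and steadying the growing negative charge, with nothing around the pair to keep the charges apart. It therefore expected a low barrier from a hydrogen-bonded start. It judged the outcome mildly uphill, weighing the cost of separating charges and an open site on the metal cation against the tightly held alkoxide and the gained carbon-hydrogen bond. It placed the saddle point somewhat nearer the end than the start, though it reasoned that the strong hydride donor pulled it earlier, and it pictured C6-H5 well stretched and Ru5-H5 moderately lengthened.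

Now we turn to what the calculation finds. At the top C6-H5 stands at 1.62 Å. The forecast of 1.60 Å for C6-H5 in the transition structure lay 0.02 Å too short. Ru5-H5 reads 1.79 Å at the top. On Ru5-H5 in the transition state the forecaster offered 1.87 Å, which is 0.08 Å too long. O1···H3 is 2.02 Å at the top, and N3-H3 measures 1.03 Å at the top. O1-C6 is 1.25 Å at the top, and at the top Ru5-N3 reads 2.18 Å. The angle Ru5-H5-C6 measures 142° at the top, and the angle N3-H3-O1 measures 144° at the top.

Next we write the energies on the board. OrbMol v2 approximates ωB97M-V/def2-TZVPD, and a small network trained at this level on like steps corrected the electronic energies. Zero-point energy is left out of the electronic energies, while a hydrogen moves in this step. The scale is gas-phase electronic energy, from the starting form. We find a climb of 8.5 kcal/mol to the saddle point. Only one starting conformer and arrangement of the partners was followed. The forecast of 8.0 kcal/mol for the barrier proved 0.5 kcal/mol too low. The second minimum sits 5.6 kcal/mol above the first. On end minus start the forecaster named 3.0 kcal/mol, which is 2.6 kcal/mol too low. We also read off a barrier that comes to 2.9 kcal/mol for the way back. One barrier of the step, forward or back, lies near the error of the method. At the end H5 still bridges to Ru5, although the drawing gives no bond. H3 stays on N3, and at the end it holds O1 in an ion pair, and its own move was not followed. No bond lengths are given for the start and the end, as too few were checked.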